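Which bonds change in `COC[c:5]1nc[cH:1][n:7][n:6]1.COC(=O)C[C:2]#[CH:4]>>COC[c:5]1nc[cH:1][cH:4][c:2]1CC(=O)OC.[N:7]#[N:6]`, and how high is the barrier of this step?

Two bonds have to be made, C5-C2 and C1-C4, and two have to be broken, C5-N6 and N7-C1. The step drawn here, read from left to right, is a Diels-Alder reaction of a triazine or pyridazine with an alkyne in which dinitrogen leaves in the same kinetic step. From the saddle point the path followed at this level leads down to the aromatic ring and dinitrogen and passes the bicyclic adduct's geometry without stopping at a minimum.

Now the molecules. The triazine `COC[c:5]1nc[cH:1][n:7][n:6]1` is a six-membered ring of three nitrogens and three carbons. N6 and N7 are neighbours in that ring. C5 stands next to N6 and also next to the ring's third nitrogen, which carries no label. C5 bears a methoxymethyl group and no hydrogen. C1 stands next to N7 and bears one hydrogen. Its other ring neighbour is an unlabelled carbon with a hydrogen of its own, and that carbon is bonded to the third nitrogen. C5 and C1 are linked through N6 and N7 on one path round the ring, and through the unlabelled carbon and the third nitrogen on the other.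

The alkyne `[CH:4]#[C:2]CC(=O)OC` has its triple bond, C2-C4, at the end of the chain. C4 bears one hydrogen. C2 bears a methylene group that carries the methyl ester.

The new bonds C5-C2 and C1-C4 close a six-membered ring with one nitrogen, the pyridine `COC[c:5]1nc[cH:1][cH:4][c:2]1CC(=O)OC`, where C2 and C4 take the places of N6 and N7. There C5 bears the methoxymethyl group, its neighbour C2 bears the ester-carrying methylene group, and C1 and C4 bear one hydrogen each. N6 and N7 leave the ring as dinitrogen, `N#N`.

The two barriers told here count from the separated molecules; in this class two molecules meet at the saddle point; all at B3LYP-D3(BJ)/def2-SVP in the gas phase, the geometries and harmonic frequencies too. Zero-point energy is what a molecule's vibrations keep at absolute zero; a barrier takes in its change from starting point to saddle point. A correction of +1.2 kcal/mol leads from this step's barrier of 16.0 kcal/mol in electronic energy to 17.2 kcal/mol with zero-point energy. The median of the corrections over 296 counted steps of this class is +0.8 kcal/mol; between +0.5 kcal/mol and +1.1 kcal/mol lie four of five; the step told here lies over that range. To estimate a further step of this class, add 0.8 kcal/mol to its electronic barrier and expect to be within 0.3 kcal/mol, as for at least four in five counted steps. This step's own sum, 16.8 kcal/mol, misses the computed 17.2 kcal/mol by 0.4 kcal/mol: outside the margin.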